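`C[Si](C)(C)[c:3]1c(=O)o[cH:1][cH:8][cH:7]1.Br[C:4]#[CH:6]>>C[Si](C)(C)[C@@:3]12C(=O)O[C@@H:1]([CH:8]=[CH:7]1)[CH:6]=[C:4]2Br`

`O=c1o[cH:1][cH:8][cH:7][c:3]1Cl.Br[C:4]#[CH:6]>>O=C1O[C@H:1]2[CH:8]=[CH:7][C@:3]1(Cl)[C:4](Br)=[CH:6]2`

As drawn, from left to right, either reaction is a Diels-Alder reaction of a 2-pyrone with an alkyne.

What stays the same in both reactions: the alkyne partner, bromoethyne, and the pyrone core, a six-membered unsaturated lactone ring. Going round that ring in either the trimethylsilyl member or the chloro member: C3, the carbonyl carbon, the ring oxygen, C1, C8, C7, and back to C3. In the alkyne, C4 carries the bromine and C6 the hydrogen. Two bonds form, C3-C4 and C1-C6, and nothing breaks as drawn. C3-C7 and C8-C1 each drop to a single bond, and C7-C8 rises to a double bond. C4-C6, triple in the alkyne, is a double bond in the product. The one change is the group on C3: the trimethylsilyl member has a trimethylsilyl group there, attached through silicon, and the chloro member has a chlorine atom. So the varied group stands directly on a reacting atom, one that gains a bond. Each product is a bridged bicyclic lactone with C3 and C1 as bridgeheads. Three two-atom bridges link them: the carbonyl carbon with the ring oxygen, C7-C8, and C4-C6, with the bromine still on C4.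

A gap is called only where it is larger than 1.0 kcal/mol; either member's barrier starts from the separated molecules; no structure is optimised anew in the solvent model: the geometries are the gas-phase ones; the kind of energy and the level stay the same throughout: electronic energy, at B3LYP-D3(BJ)/def2-SVP. The trimethylsilyl member comes to a barrier of 20.3 kcal/mol in the gas phase, the chloro member to one of 17.4 kcal/mol: the two lie 2.9 kcal/mol apart, and the chloro member has the lower barrier. In a conductor-like polarizable continuum model of toluene, the trimethylsilyl member has a barrier of 20.5 kcal/mol and the chloro member one of 17.7 kcal/mol; the chloro member's is the lower by 2.8 kcal/mol. From the gas phase to the conductor-like model of toluene the trimethylsilyl member's barrier moves by +0.2 kcal/mol and the chloro member's by +0.3 kcal/mol; the gap, the chloro member's barrier less the trimethylsilyl member's, goes from -2.9 kcal/mol to -2.8 kcal/mol: a move of 0.1 kcal/mol. Taking the counted pairs of the class together, 533 pairs of 315 reactions, a single barrier moves by a median of 0.7 kcal/mol, the gap of a pair by a median of 0.2 kcal/mol, signs left aside; eight of ten gaps stay within 0.5 kcal/mol; the order that is called in the gas phase, in 344 pairs, stands in the conductor-like model of toluene in 320, is turned round in none and is too close to call in 24; this pair is among those counted. If a further pair of this class is in question, carry the gap over from the gas phase to the conductor-like model of toluene unchanged and allow 0.5 kcal/mol, which covers eight cases of ten; a single barrier is another matter: its median move, 0.7 kcal/mol, is at least twice the gap's, 0.2 kcal/mol; what is counted is what the change of medium does to a pair's gap, not the error of the continuum model. Here the gap moves by 0.1 kcal/mol, which is within the allowance of 0.5 kcal/mol; the chloro member has the lower barrier in the gas phase and in the conductor-like model of toluene alike: the order holds.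

How often such an estimate holds was counted on some computed cases of the class; for further cases it may hold less often.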